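Look at the structures with me before anything else. The first partner is `[H]/[N:7]=[N:4]/[C:1]1(C)C=[CH:9]1`. C1 is one corner of a three-membered carbon ring, it carries a methyl group, and it is bonded to N4. N4 is doubly bonded to N7, and N7 carries a single hydrogen. C9 is a ring carbon bonded to C1, it bears one hydrogen, and it is doubly bonded to the third ring carbon. The second partner is simply `[H][H]`, two hydrogen atoms and nothing else. The product is `C/[C:1](C=[CH2:9])=[N:4]/[NH2:7]`, an open chain.

Which bonds have to change to get there? C9-Ha forms and N7-Hb forms. Hb-Ha breaks and C1-C9 breaks. N7-N4 drops to a single bond, and C1-N4 rises to a double bond. Follow the atoms round: N7, N4, C1, C9, Ha, Hb. At the transition state the reacting atoms form a ring of six atoms.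

What would you say from the drawing alone? A forecaster who saw only the structures reasoned as follows. It reasoned that opening the small ring should help the step along, while splitting the hydrogen molecule should be costly. It expected the barrier to land between those two pulls. The forecaster argued that the hydrogen molecule would have to stretch before either new bond could form, so Hb-Ha should change before C1-C9. It expected C1-C9 to let go only past the saddle point. From that sequence the forecaster concluded that the transition state would be central, and that the path would run in two stages through one saddle point.

Now walk along the computed path. Two conventions come ahead of the numbers. On energies: unless something else is named, an energy here is an electronic energy at B3LYP-D3(BJ)/def2-SVP in the gas phase, and a barrier is counted from the complex of the two partners. On bonding: by bond order is meant the Wiberg bond order in the IAO basis, by charge the IAO charge.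

Where do the two hydrogen atoms stand on the way up, and what is the ring bond doing there? Look at all four bonds side by side: at 24% of the stretch of the path in which the bonds change the electronic energy at B3LYP-D3(BJ)/def2-SVP in the gas phase is 32.9 kcal/mol above the complex of the two partners, with C9-Ha at 1.66 Å (bond order 0.20), N7-Hb at 1.45 Å (0.28), Hb-Ha at 0.86 Å (0.61), C1-C9 at 1.57 Å (0.86).

How high is the top? The climb comes out as a 34.6 kcal/mol barrier in electronic energy above the complex of the two partners at B3LYP-D3(BJ)/def2-SVP in the gas phase. On the same geometries, the second method yields a 43.1 kcal/mol barrier in electronic energy above the complex of the two partners at ωB97M-V/def2-TZVP//B3LYP-D3(BJ)/def2-SVP in the gas phase. As to the height, the blind forecast of 32.0 kcal/mol for the barrier in electronic energy above the complex of the two partners at B3LYP-D3(BJ)/def2-SVP in the gas phase was 2.6 kcal/mol too low.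

And where on the path does that top sit? The transition state lies at 29% of the stretch of the path in which the bonds change. Concerning its position: the blind forecast that the transition state would be central does not hold: judged by how far the bond changes have come, the transition state is early.

What about the two new bonds to hydrogen, one at nitrogen and one at carbon? In the calculation, along the path N7-Hb and C9-Ha change together. Turn then to the hydrogen molecule and the ring bond. The blind forecast that Hb-Ha would change before C1-C9 along the path holds: along the path Hb-Ha changes before C1-C9.

You can now ask about the overall shape of the journey. Here the answer is that the forecast that the path would run in two stages holds: the path runs in two stages through a single transition state, with no minimum between them.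

Finally, go to the product end and look once more at the same four bonds, above all at the distance between C1 and C9: at 98% of the stretch of the path in which the bonds change the electronic energy at B3LYP-D3(BJ)/def2-SVP in the gas phase is 21.5 kcal/mol below the complex of the two partners, with C9-Ha at 1.10 Å (bond order 0.93), N7-Hb at 1.02 Å (0.89), Hb-Ha at 2.04 Å (0.00), C1-C9 at 2.00 Å (0.18).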